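How high is the barrier to turning an aromatic ring about its bond to a neighbouring aromatic ring? The source of geometries and energies is the neural network potential OrbMol v2. The reading starts from the drawing, at the bond that serves as the axis and at the atoms flanking it on each side. In each the step is a rotation about the bond between two aromatic rings, by way of the flat form.

Compound P is drawn here: `Cc1c(F)c[cH:4][c:7](-[n:8]2[cH:3]c(C(=O)O)c(=O)c3cc(F)c(N4CCNCC4)[cH:1][c:5]32)[c:6]1F`. N8 lies in a fused ring system that carries a carboxylic acid, a ketone, a fluorine and a piperazine ring, and it is bonded to C7 of a benzene ring that also holds a methyl group. Around N8-C7 of compound P, C5 belongs to a fused ring, C3 bears a hydrogen, C6 bears a fluorine and C4 bears a hydrogen. Going through the plane brings C5 of compound P past C4 and C3 past C6. The angle between the two ring planes of compound P is about 90° in the starting form, 12° at the top of the barrier and about 75° in the final form. On the edge where C5 of compound P faces C4, the closest contact at the top of the barrier is H1···H4 at 1.85 Å.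

Compound Q is drawn here: `c1ccc(-c2no[c:10]3c2nc[cH:12][c:9]3-[c:16]2[cH:13]ncc[c:15]2[CH3:14])cc1`. C9 lies in a pyridine ring fused to an isoxazole ring with a phenyl group, and C16 lies in another pyridine ring. Of the four atoms beside the axis of compound Q, C13 bears a hydrogen, C15 bears a methyl group, C12 bears a hydrogen and C10 belongs to a fused ring. Going through the plane brings C15 of compound Q past C12 and C13 past C10. The twist of one ring against the other of compound Q goes from about 55° in the starting form to 0° at the top of the barrier and to about 55° in the final form. On the edge where C15 of compound Q faces C12, the closest contact at the top of the barrier is H14···H12 at 1.99 Å.

Compound R is drawn here: `F[c:21]1ccc[c:22]([F:17])[c:23]1-[c:24]1[c:18]2nc(C3CCNCC3)cc(-c3ccccc3Cl)c2cc[n+:20]1[O-:19]`. C24 lies in a pyridine ring fused to another pyridine ring, which carries a piperidine ring and a chlorophenyl group, and C23 lies in a benzene ring. Around C24-C23 of compound R, C21 bears a fluorine, C22 bears a fluorine, N20 bears an N-oxide oxygen and C18 belongs to a fused ring. In the flat form of compound R N20 lines up with C22, and C18 with C21. The angle between the two ring planes of compound R is about 65° in the starting form, 5° at the top of the barrier and about 65° in the final form. Where N20 of compound R passes C22, O19···F17 closes to 2.35 Å at the top of the barrier.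

How do these barriers rank? Barriers are measured from the starting minimum and given as gas-phase electronic energy. The calculation gives a 19.3 kcal/mol barrier for compound P and a climb of 6.2 kcal/mol to the saddle point for compound Q. The last drawing carries a 33.4 kcal/mol barrier for compound R. One starting conformer of each molecule was followed. End minus start of compound P comes to 0.2 kcal/mol, and the two count as level. The potential was fitted to reproduce ωB97M-V/def2-TZVPD. The end of compound Q lies at 0.0 kcal/mol against the start, which counts as level. One saddle point was located for each molecule, and no further one was sought. End minus start of compound R comes to 0.0 kcal/mol, and the two count as level. Ranked by rising barrier: compound Q, compound P, compound R. A piperazine ring in compound P, a phenyl group in compound Q and a piperidine ring with a chlorophenyl group in compound R all stand away from the axis. The molecules differ far from the axis too, and the barriers include those differences.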